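Which bonds change in `COC(=O)[C:6]#[N+:2][S-:4].FC(F)(F)[C:1]#[CH:5]>>COC(=O)[c:6]1[n:2][s:4][cH:5][c:1]1C(F)(F)F`, and what barrier does the calculation give for this step?

The bonds to be made are C6-C1 and S4-C5, and nothing has to break outright: C6-N2 and C1-C5 are each drawn triple on the left, and each remains as a bond of a ring on the right. The step drawn here, read from left to right, is a 1,3-dipolar cycloaddition of a nitrile sulfide to an alkyne.

The molecule `COC(=O)[C:6]#[N+:2][S-:4]` holds a chain of three reacting atoms: C6, N2 and S4. C6 is triple-bonded to N2, which carries a formal positive charge. S4 is singly bonded to N2, carries the formal negative charge and bears no other atom. The remaining substituent on C6 is the methyl ester group, attached through its carbonyl carbon. The partner `[CH:5]#[C:1]C(F)(F)F` is a terminal alkyne: C1 bears the trifluoromethyl group, C5 bears a hydrogen atom, and the triple bond joins the two. The pairing as drawn joins the two carbons that carry substituents, C6 and C1, and joins S4 to C5, the alkyne carbon with the hydrogen atom. Two new bonds form, one at each end of the three-atom chain, and N2 gains no new partner. The product `COC(=O)[c:6]1[n:2][s:4][cH:5][c:1]1C(F)(F)F` is a five-membered ring of C6, N2, S4, C5 and C1, an isothiazole, with neither formal charge left. The ester group on C6 and the trifluoromethyl group on C1 now stand on neighbouring ring carbons, and C5 keeps its hydrogen atom beside S4.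

Electronic energies in the gas phase, barriers from the separated molecules; both levels on geometries from B3LYP-D3(BJ)/def2-SVP. At B3LYP-D3(BJ)/def2-SVP this step's barrier is 2.5 kcal/mol, at ωB97M-V/def2-TZVP 6.1 kcal/mol: a move by +3.6 kcal/mol. Eight of ten of the 322 steps of its class computed alike show a move between +3.2 kcal/mol and +5.2 kcal/mol, with a median of +3.9 kcal/mol: this step lies inside that span. In eight of ten or more of these steps the class's median, added to the barrier at B3LYP-D3(BJ)/def2-SVP, gave the barrier at ωB97M-V/def2-TZVP to within 1.3 kcal/mol: on a next step of the class computed alike allow for that much. For this step too the sum came within the allowance: 6.4 kcal/mol, 0.3 kcal/mol from its barrier at ωB97M-V/def2-TZVP; with nothing added the two barriers lie 3.6 kcal/mol apart; this step is itself among the 322 steps counted.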